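Two aryl groups and a carbonyl oxygen sit on or next to the reacting atoms of `N#Cc1ccc(-[n:8]2[n:2][c:9](-c3ccccc3)[o:1][c:6]2=O)cc1>>N#Cc1ccc([N-:8][N+:2]#[C:9]c2ccccc2)cc1.O=[C:6]=[O:1]`. The step drawn here, read from left to right, is a loss of carbon dioxide from a 1,3,4-oxadiazol-2(3H)-one to a nitrile imine. The reactant `N#Cc1ccc(-[n:8]2[n:2][c:9](-c3ccccc3)[o:1][c:6]2=O)cc1` holds a five-membered ring, read round as N8, N2, C9, O1 and C6. N8 bears a phenyl ring with a cyano group para to that nitrogen, and C9 bears an unsubstituted phenyl ring. C6 carries the exocyclic carbonyl oxygen, an atom without a label in the drawing, and is bonded to three heteroatoms: N8, O1 and that oxygen. N2 has its two ring neighbours and no substituent. Two bonds break, C9-O1 and N8-C6, both of them ring bonds. The break at C9 is to oxygen, and the break at C6 is to nitrogen. Two molecules stand on the right of the arrow. One is `O=[C:6]=[O:1]`, built from C6, O1 and the carbonyl oxygen, and in it C6-O1 rises to a double bond. The other is the open chain `N#Cc1ccc([N-:8][N+:2]#[C:9]c2ccccc2)cc1`, in which C9-N2 is drawn as a triple bond. In that chain N2 bears a formal positive charge and N8 a formal negative charge, whereas the drawing of the reactant has no formal charges. As its zero a barrier has the reactant at its lowest located minimum; barriers are told in electronic energy, at B3LYP-D3(BJ)/def2-SVP; the structures are the gas-phase ones throughout, and a solvent model is laid on them in single-point calculations. This step has a barrier of 49.7 kcal/mol in a conductor-like polarizable continuum model of acetonitrile and one of 50.1 kcal/mol in the SMD (solvation model based on density) continuum model of acetonitrile: the change of model shifts the barrier by +0.4 kcal/mol. In the class as counted, 111 steps, the median shift of the barrier is +0.5 kcal/mol; eight of ten lie between +0.2 kcal/mol and +0.8 kcal/mol; this step is one of the counted; it lies within that span. Where a further step of this class comes in, the barrier in the conductor-like model of acetonitrile plus 0.5 kcal/mol serves as the estimate of the one in the SMD model of acetonitrile, in most cases within 0.3 kcal/mol (so far does the span reach from its median); the margin takes up the spread of the shift: how near a continuum model comes to a real solvent is another matter; at 0.3 kcal/mol the margin is over half of the median's 0.5 kcal/mol: the rule says which way the barrier shifts rather than how far. Worked through for this step, 49.7 kcal/mol plus 0.5 kcal/mol equals 50.2 kcal/mol; computed in the SMD model of acetonitrile, the barrier is 50.1 kcal/mol, so that 0.1 kcal/mol lies between the two, inside the margin; with nothing added the gap would be 0.4 kcal/mol.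

How often such an estimate holds was counted on some computed cases of the class; for further cases it may hold less often.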